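The bonds to be made and broken are named by the atom labels of `FC(F)(F)OC[C:7]#[CH:4].Cl[B:9](Cl)[Cl:2]>>FC(F)(F)OC/[C:7](=[CH:4]/[Cl:2])[B:9](Cl)Cl`. C7-B9 forms, C4-Cl2 forms, and B9-Cl2 breaks. As drawn, from left to right, this step is a haloboration of an alkyne, boron and the halogen adding to one side over four centres. On the left stand two molecules. One is `[CH:4]#[C:7]COC(F)(F)F`, a terminal alkyne: C4 is its terminal carbon and bears one hydrogen, while C7 bears a methylene group whose oxygen carries the trifluoromethyl group. The other is boron trichloride, `Cl[B:9](Cl)[Cl:2]`, with three chlorines on B9, of which Cl2 is the one that reacts. On the right stands one molecule, `FC(F)(F)OC/[C:7](=[CH:4]/[Cl:2])[B:9](Cl)Cl`, an alkene that carries a dichloroboryl group. Cl2 passes from B9 to C4, and B9 takes C7 as its new partner. C7-C4, a triple bond in the alkyne, is drawn as a double bond in the product. On the product side, C4 bears its hydrogen and Cl2, while C7 bears the methylene group and B9, and B9 bears two chlorines beside C7. The double bond is drawn with a fixed arrangement: Cl2 and B9 stand on the same side of it, and the methylene group stands across from Cl2.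

All energies are electronic energies in the gas phase; reaction energies are differences between the separate, relaxed molecules of the two sides; the geometries come from B3LYP-D3(BJ)/def2-SVP and stay the same at both levels. The reaction energy of this step is -23.1 kcal/mol at B3LYP-D3(BJ)/def2-SVP, -19.3 kcal/mol at B3LYP-D3(BJ)/def2-TZVP; that is a shift of +3.8 kcal/mol. Over 62 counted steps of this class, the median shift is +3.1 kcal/mol and eight of ten fall between +2.4 kcal/mol and +4.0 kcal/mol; this step, one of those counted, lies inside that span. For a further step of this class, the class's rule gives that step's reaction energy at B3LYP-D3(BJ)/def2-TZVP as the one at B3LYP-D3(BJ)/def2-SVP plus 3.1 kcal/mol; 0.9 kcal/mol is the margin, that span's farthest reach from its median; what the margin covers is the shift's spread among the counted steps, not the error of either level. Applied to this step, the rule turns -23.1 kcal/mol into -20.0 kcal/mol (plus 3.1 kcal/mol), against -19.3 kcal/mol at B3LYP-D3(BJ)/def2-TZVP, 0.7 kcal/mol away, inside the margin.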